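`C[S:9]Cc1ccc(F)cc1.C[CH:7](C)[Cl:8]`

Two bonds do the work in this step: S9-C7 has to form and C7-Cl8 has to break, as drawn in `C[S:9]Cc1ccc(F)cc1.C[CH:7](C)[Cl:8]>>C[S@+:9](Cc1ccc(F)cc1)[CH:7](C)C.[Cl-:8]`. As drawn, from left to right, this step is a bimolecular alkylation of a sulfide by an alkyl halide to a sulfonium salt. Take the left side apart the way you do when planning a reaction. In `C[S:9]Cc1ccc(F)cc1` the sulfur S9 carries a methyl group and a methylene that leads to a benzene ring with one fluorine on it. In `C[CH:7](C)[Cl:8]` the carbon C7 carries two methyl groups, one hydrogen and the chlorine Cl8. Seen from S9, the new bond goes to the middle carbon of a three-carbon chain, and that same carbon has to let go of Cl8. Now the right side. In `C[CH:7](C)[S@+:9](C)Cc1ccc(F)cc1` S9 carries three carbon groups, the methyl, the methylene and C7 with its two methyl groups, and it bears a formal positive charge. Cl8 stands alone as `[Cl-:8]`, with a formal negative charge. The ring, the fluorine and the methyl groups keep their bonds as drawn, and the only atoms whose bonds change are S9, C7 and Cl8. Both changes fall on one carbon, C7, so the open matter is how the two are timed.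

That is all the drawings tell. What they leave open is the way from left to right, and for that the calculation has to speak. For the calculation used here, barriers are counted from the complex of the two partners; unless something else is named they are given in electronic energy, in a conductor-like polarizable continuum model of acetonitrile, at B3LYP-D3(BJ)/ma-def2-SVP (with p functions on hydrogen); the geometries were optimised in that medium too. Also, bond orders are Wiberg bond orders in the IAO basis and charges are IAO charges.

Where on the way does the transition state lie? The transition state comes at 46% of the stretch of the path in which the bonds change. The atoms to look at there are S9, C7 and Cl8. At 46% of the stretch of the path in which the bonds change the electronic energy at B3LYP-D3(BJ)/ma-def2-SVP (with p functions on hydrogen) in a conductor-like polarizable continuum model of acetonitrile is 17.6 kcal/mol above the complex of the two partners, with S9-C7 at 2.66 Å (bond order 0.28), C7-Cl8 at 2.55 Å (0.33). How much energy does the climb to this transition state cost? The calculation gives a barrier in electronic energy above the complex of the two partners at B3LYP-D3(BJ)/ma-def2-SVP (with p functions on hydrogen) in a conductor-like polarizable continuum model of acetonitrile that comes to 17.6 kcal/mol. Beside it stands a barrier in electronic energy above the complex of the two partners at ωB97M-V/def2-TZVP//B3LYP-D3(BJ)/ma-def2-SVP (with p functions on hydrogen) in a conductor-like polarizable continuum model of acetonitrile that comes to 26.2 kcal/mol.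

How far have the bonds moved by then? The two forming and breaking bonds have made 48% of their change in bond order at the transition state, on average: by that measure (under 40% early, over 60% late) it is central; where it lies on the way, in per cent of the stretch, is another measure. Which of the two, S9-C7 or C7-Cl8, has come further at that point? At the transition state, S9-C7 is less advanced than C7-Cl8. Do the two bonds change together or one after the other? Along the path C7-Cl8 changes before S9-C7. C7-Cl8 is half changed at 36% of the stretch of the path in which the bonds change, and S9-C7 is half changed at 60% of that stretch. The path has a single stage.

Now go back to the two bonds S9-C7 and C7-Cl8 and read them once more. At 99% of the stretch of the path in which the bonds change the electronic energy at B3LYP-D3(BJ)/ma-def2-SVP (with p functions on hydrogen) in a conductor-like polarizable continuum model of acetonitrile is 2.4 kcal/mol above the complex of the two partners, with S9-C7 at 2.05 Å (bond order 0.83), C7-Cl8 at 3.10 Å (0.03). The point at 99% of that stretch is not the path's end: its energy stands 10.0 kcal/mol above the minimum at the product end of the path. The step as a whole comes out with a reaction energy in electronic energy between the minima at the two ends of the path at B3LYP-D3(BJ)/ma-def2-SVP (with p functions on hydrogen) in a conductor-like polarizable continuum model of acetonitrile that comes to -7.6 kcal/mol.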